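`C/[CH:5]=[CH:6]/[CH:9]=[CH:7]/Cl.FC(F)[CH:4]=[O:8]`

Notes to self, one swap only: the group on C4 of the aldehyde is difluoromethyl in `O=CC(F)F` and 3-fluorophenyl in `O=Cc1cccc(F)c1`. The other molecule is the same diene in both reactions, `C/[CH:5]=[CH:6]/[CH:9]=[CH:7]/Cl`, and nothing else differs. Drawn out, the difluoromethyl member is `C/[CH:5]=[CH:6]/[CH:9]=[CH:7]/Cl.FC(F)[CH:4]=[O:8]>>C[C@@H:5]1[CH:6]=[CH:9][C@H:7](Cl)[C@@H:4](C(F)F)[O:8]1` and the 3-fluorophenyl member is `C/[CH:5]=[CH:6]/[CH:9]=[CH:7]/Cl.Fc1cccc([CH:4]=[O:8])c1>>C[C@@H:5]1[CH:6]=[CH:9][C@H:7](Cl)[C@@H:4](c2cccc(F)c2)[O:8]1`.

Reading the drawings: C4 is the aldehyde carbon, and C7-C4 forms between it and C7, the diene end that bears the chlorine. At the other diene end, C5, which bears the methyl group, C5-O8 forms to the aldehyde oxygen. Two bonds form, and a six-membered ring closes with O8 in it. C4-O8 drops to a single bond, C7-C9 and C6-C5 drop to single bonds, and C9-C6 rises to a double bond. The chlorine stays on C7 and the methyl group stays on C5 in both products. The changed group sits directly on an atom that gains a bond; O8, next to C4, gains the other.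

What does the swap do to the barrier? And what differs at the transition state, bond by bond?

Ground rules for the energies: here the level is ωB97M-V/def2-TZVP//B3LYP-D3(BJ)/def2-SVP in the gas phase, energies are told in electronic energy and a barrier is measured from the separated molecules, save where something else is named. Each member's transition state is the exo one; the endo paths are not compared here. On the barrier itself, going from the difluoromethyl member to the 3-fluorophenyl member raises the barrier in electronic energy above the separated molecules at ωB97M-V/def2-TZVP//B3LYP-D3(BJ)/def2-SVP in the gas phase by 4.3 kcal/mol, from 19.4 kcal/mol to 23.7 kcal/mol.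

Now the two transition states. For what comes next, charges are IAO charges and bond orders are Wiberg bond orders in the IAO basis, at B3LYP-D3(BJ)/def2-SVP. Start at C7-C4, the new bond on the atom with the changed group: how far has it come in each member, and what charges sit on the other reacting atoms? The calculation finds that the two members are about the same in the share of its change in bond order that C7-C4 has made, the charge on C7, the charge on C5 and the charge on O8, all at the transition state.

That leaves C5-O8, the new bond at the neighbour of C4. How far has it come in each member? Computed for both, the share of its change in bond order that C5-O8 has made at the transition state of the difluoromethyl member, 34%, is smaller than that at the transition state of the 3-fluorophenyl member, 44%. How do the two new bonds stand against each other in the 3-fluorophenyl member? There, C5-O8 and C7-C4 are about equally far along at the transition state of the 3-fluorophenyl member.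

C4 itself carries the changed group. What charge sits on it? On the computed structures, the charge on C4 at the transition state of the difluoromethyl member, 0.11 e, is more negative than that at the transition state of the 3-fluorophenyl member, 0.14 e.

Where does each member end up, going from the separate molecules to the ring? In the calculation, the reaction energy in electronic energy between the separate, relaxed molecules of the two sides at ωB97M-V/def2-TZVP//B3LYP-D3(BJ)/def2-SVP in the gas phase for the difluoromethyl member, -32.3 kcal/mol, is lower than that for the 3-fluorophenyl member, -25.0 kcal/mol.

A second pair of barriers belongs in these notes: the barrier in electronic energy above the separated molecules at B3LYP-D3(BJ)/def2-SVP in the gas phase for the 3-fluorophenyl member, 18.1 kcal/mol, is higher than that for the difluoromethyl member, 12.2 kcal/mol.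

Does the share of its change that C5-O8 has made go along with the barrier in this pair?

In this pair the lower barrier in electronic energy above the separated molecules at ωB97M-V/def2-TZVP//B3LYP-D3(BJ)/def2-SVP in the gas phase goes with the smaller share of its change in bond order that C5-O8 has made at the transition state.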